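`CC[C:6](=[O:2])/[C:8](c1cccnc1)=[C:5](/C)[O:1][SiH3:9]>>CC/[C:6]([O:2][SiH3:9])=[C:8](\c1cccnc1)[C:5](C)=[O:1]`

`CC[C:6](=[O:2])/[C:8](CC#N)=[C:5](/C)[O:1][SiH3:9]>>CC/[C:6]([O:2][SiH3:9])=[C:8](\CC#N)[C:5](C)=[O:1]`

The pair shown is made of two reactions of a single class: from left to right as drawn, a 1,5-shift of a silyl group between the two oxygens of a silyl enol ether of a 1,3-dicarbonyl compound each time.

Common to the 3-pyridyl member and the cyanomethyl member are the five-atom chain O1, C5, C8, C6, O2, the silyl group on Si9, the methyl group on C5 and the ethyl group on C6. On the left-hand side of each reaction, Si9 is bonded to O1, O1 is singly bonded to C5, C5 is doubly bonded to C8, C8 is singly bonded to C6, and C6 is the ketone carbon, doubly bonded to O2. The right-hand side has the O2-Si9 bond, which the left-hand side lacks, and the O1-Si9 bond is gone. C6-C8 and C5-O1 each rise to a double bond; O2-C6 and C8-C5 each drop to a single bond. C5 is now the ketone carbon, and O2 is the enol ether oxygen. The one group changed is the group on C8: a pyridine ring attached through a ring carbon in the 3-pyridyl member, and a cyano group attached through a methylene carbon in the cyanomethyl member. On both sides of each reaction this group stands directly on C8, an atom whose bonds to C5 and C6 change. O1 and O2 each stand one carbon away from C8.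

A difference of 1.0 kcal/mol or less is too close to call; above that, the lower reaction energy is the more negative or less positive one; the four reaction energies are electronic energies, computed for the gas phase; a reaction energy is, for both members, the difference between the reactant and the product, each at its lowest located minimum, left-hand side subtracted from right-hand side; structures are not part of the comparison: reactants and products are those optimised at B3LYP-D3(BJ)/def2-SVP for both levels.

Taken at M06-2X/def2-TZVP, the reaction energy is 0.3 kcal/mol in the 3-pyridyl member's case and -1.0 kcal/mol in the cyanomethyl member's; the two differ by 1.3 kcal/mol, with the cyanomethyl member the lower.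

At ωB97M-V/def2-TZVP, 0.2 kcal/mol is computed as the reaction energy of the 3-pyridyl member, -0.9 kcal/mol as that of the cyanomethyl member, so that the cyanomethyl member lies 1.1 kcal/mol lower.

The difference, the cyanomethyl member's reaction energy less the 3-pyridyl member's, is itself a reaction energy: that of a formal exchange, the cyanomethyl member's reaction run forwards and the 3-pyridyl member's run backwards.

On going from M06-2X/def2-TZVP to ωB97M-V/def2-TZVP the reaction energy of the 3-pyridyl member shifts by -0.1 kcal/mol, the one of the cyanomethyl member by +0.1 kcal/mol; the difference reads -1.3 kcal/mol at M06-2X/def2-TZVP and -1.1 kcal/mol at ωB97M-V/def2-TZVP and so changes by 0.2 kcal/mol.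

For 41 pairs from 50 reactions of the class, the median sizes are 0.1 kcal/mol for the shift of a reaction energy and 0.1 kcal/mol for the change of a difference; in eight pairs out of ten the change stays at 0.2 kcal/mol or less; for the 10 pairs that can be ranked at M06-2X/def2-TZVP, the ranking at ωB97M-V/def2-TZVP is the same in 9, reversed in none and too close to call in 1; this pair is part of that count.

If the pair is a new one of this class, estimate the difference at ωB97M-V/def2-TZVP by the one at M06-2X/def2-TZVP; eight times out of ten the two lie within 0.2 kcal/mol; the ranking is kept in 9 of 10 ranked pairs; for a single reaction energy the median shift, 0.1 kcal/mol, is not above the 0.1 kcal/mol by which a difference changes; the accuracy of either level is not what these counts test.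

This pair's own difference changes by 0.2 kcal/mol between the two settings, within the rule's 0.2 kcal/mol; the ranking is the same both times: the cyanomethyl member lies lower at M06-2X/def2-TZVP and at ωB97M-V/def2-TZVP.

How often such an estimate holds was counted on some computed cases of the class; for further cases it may hold less often.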